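Notes on what sits where, straight off the drawing: `Fc1ccccc1[C:1]#[N+:6][S-:9].CO[CH:5]=[CH2:8]>>CO[C@@H:5]1[C:1](c2ccccc2F)=[N:6][S:9][CH2:8]1`. As drawn, from left to right, this step is a 1,3-dipolar cycloaddition of a nitrile sulfide to an alkene. In `Fc1ccccc1[C:1]#[N+:6][S-:9]`, C1 carries a phenyl ring with fluorine on the ring carbon next to the point of attachment, and its other neighbour is N6, joined to it by a triple bond. N6 bears the formal plus charge, and S9, at the end of the chain, bears the formal minus charge. The partner `[CH2:8]=[CH:5]OC` is methyl vinyl ether: C5 carries the methoxy group and one hydrogen, and C8 is the methylene end of the double bond. Two bonds form: C1-C5, joining the aryl-bearing carbon to the methoxy-bearing carbon, and S9-C8, joining sulfur to the methylene end. C5-C8 drops to a single bond. C1-N6 is drawn triple on the left and double on the right. The product `CO[C@H:5]1[CH2:8][S:9][N:6]=[C:1]1c1ccccc1F` is drawn with no formal charges. It has a five-membered ring, with sulfur bonded to nitrogen inside it. C5 is a stereocentre there, drawn as one configuration. One level serves throughout, B3LYP-D3(BJ)/def2-SVP, and the energies are electronic; a solvent model enters by single points alone, on the geometries optimised in the gas phase; each barrier stands above the separated molecules. The barrier of this step is 8.3 kcal/mol in the gas phase, 11.3 kcal/mol in a conductor-like polarizable continuum model of acetonitrile, and the shift is +3.0 kcal/mol. Taking the 570 counted steps of the class together, the shift of the barrier has +2.6 kcal/mol as its median and +1.7 kcal/mol to +4.4 kcal/mol as the span of eight in ten; this step belongs to those counted and lies within that span. Turning to a further step of this class, its barrier in the gas phase plus 2.6 kcal/mol stands for the one in the conductor-like model of acetonitrile, the margin being 1.8 kcal/mol (so far does the span reach from its median); the margin takes up the spread of the shift: how near a continuum model comes to a real solvent is another matter; more than half of the median shift is margin here (1.8 kcal/mol of 2.6 kcal/mol): the direction carries to a further step, the size much less so. Worked through for this step, 8.3 kcal/mol plus 2.6 kcal/mol equals 10.9 kcal/mol, and the calculation in the conductor-like model of acetonitrile has 11.3 kcal/mol; the gap, 0.4 kcal/mol, lies inside the margin; without the 2.6 kcal/mol of the rule the gap is 3.0 kcal/mol.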